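In the step `O=[C:7]1[O:3]N[C:5](=O)[CH2:2]1>>O=[C:7]=[CH2:2].O=[C:5]1N[O:3]1`, where C5-O3 has to be made and C2-C5 and C7-O3 have to be broken, how high is the barrier in two kinds of calculation, and what does its class allow for a next step? A carbon-oxygen bond forms, a carbon-carbon bond breaks, a carbon-oxygen bond breaks and a carbon-carbon single bond becomes a double bond: this step and the other members of its class, steps that start from one molecule, taken from two public data sets and computed anew, share this pattern of bonds. In the steps of one class the same bonds change and the same ones share an atom; the members have at most 10 non-hydrogen atoms.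

The reactant `O=[C:5]1[CH2:2][C:7](=O)[O:3]N1` is a five-membered ring whose atoms run C7, O3, the ring nitrogen, C5 and C2. C7 is a carbonyl carbon bonded to O3 and C2. C5 is likewise a carbonyl carbon, bonded to the ring nitrogen and C2. C2 is a methylene group standing between these two carbonyl carbons. O3 is bonded to C7 and the ring nitrogen, and that nitrogen carries one hydrogen. At the saddle point the reacting atoms C2, C5, O3 and C7 form a ring of four atoms. The step splits the one molecule into two. One product is `[CH2:2]=[C:7]=O`. In it C2-C7 rises to a double bond, C2 is a methylene end, and C7 has double bonds to both C2 and its oxygen. The other product is `O=[C:5]1N[O:3]1`, with a new three-membered ring of C5, O3 and the nitrogen. In that ring C5 bears its carbonyl oxygen, the nitrogen and now O3.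

Electronic energies in the gas phase, barriers from the minimum at the reactant end of the path; both levels on geometries from B3LYP-D3(BJ)/def2-SVP. At B3LYP-D3(BJ)/def2-SVP this step's barrier is 93.7 kcal/mol, at ωB97M-V/def2-TZVP 92.7 kcal/mol: a move by -1.0 kcal/mol. For that change the class's median is +3.6 kcal/mol over 343 steps computed alike; eight of ten lie between +0.9 kcal/mol and +6.6 kcal/mol; this step lies under the lower end of that span. With the median of the class added, the barrier at B3LYP-D3(BJ)/def2-SVP met the one at ωB97M-V/def2-TZVP within 3.0 kcal/mol in eight of ten or more of the counted steps; the same sum and allowance serve for a next step computed alike. Taken as it is, this step's barrier at B3LYP-D3(BJ)/def2-SVP misses the one at ωB97M-V/def2-TZVP by 1.0 kcal/mol; the sum with the median, 97.3 kcal/mol, is 4.6 kcal/mol off, outside the allowance; here the barrier at B3LYP-D3(BJ)/def2-SVP taken as it is lies nearer than the sum. This step is one of the 343 steps counted.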